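In the diene `CC(=O)O/[CH:7]=[CH:9]\[CH:8]=[CH2:5]` an acetate group is bonded through its oxygen to C7, one end of the diene, and C5 at the opposite end is a plain methylene carbon, with C9 and C8 lying between them. In the aldehyde `c1coc([CH:6]=[O:4])n1`, C6 is the carbonyl carbon and O4 the carbonyl oxygen, and C6 carries the oxazole ring directly, at the ring carbon between its oxygen and its nitrogen. The product as drawn is `CC(=O)O[C@@H:7]1[CH:9]=[CH:8][CH2:5][C@@H:6](c2ncco2)[O:4]1`, in which C7 holds both the acetate oxygen and O4.

Reading across the arrow, C5-C6 forms and C7-O4 forms, so a six-membered ring closes. C8-C9 rises to a double bond, while C5-C8 drops to a single bond, C9-C7 drops to a single bond and C6-O4 drops to a single bond. The step drawn here, read from left to right, is a hetero-Diels-Alder reaction of a diene with a heterodienophile.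

The saddle point and the minima on both sides were optimised at B3LYP-D3(BJ)/def2-SVP, and every other level is a single point on those structures. At that saddle point the reacting atoms form a ring of six atoms, and the shape is endo. How much does the barrier shift when the level changes? How high is it at each level? What reaction energy does each level give? The setting, unless another is named: electronic energy, B3LYP-D3(BJ)/def2-SVP, the gas phase, with a barrier measured from the separated molecules.

Take the shifts one level at a time, with the structures left as they are. With the basis set as the one change, going from B3LYP-D3(BJ)/def2-SVP to B3LYP-D3(BJ)/def2-TZVP//B3LYP-D3(BJ)/def2-SVP, in electronic energy in the gas phase, raises the barrier, counted from the separated molecules, by 4.6 kcal/mol. The next level uses that same basis set with another functional, and going from B3LYP-D3(BJ)/def2-SVP to PBE0-D3(BJ)/def2-TZVP//B3LYP-D3(BJ)/def2-SVP, in electronic energy in the gas phase, raises the barrier, counted from the separated molecules, by 1.4 kcal/mol. Then come two levels that share a basis set of their own. For the first of them, going from B3LYP-D3(BJ)/def2-SVP to M06-2X/6-311+G(d,p)//B3LYP-D3(BJ)/def2-SVP, in electronic energy in the gas phase, raises the barrier, counted from the separated molecules, by 3.4 kcal/mol. For the second, going from B3LYP-D3(BJ)/def2-SVP to ωB97X-D/6-311+G(d,p)//B3LYP-D3(BJ)/def2-SVP, in electronic energy in the gas phase, raises the barrier, counted from the separated molecules, by 5.8 kcal/mol.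

Now the barriers themselves, in the same order. The calculation gives the step a barrier of 18.4 kcal/mol at B3LYP-D3(BJ)/def2-SVP in the gas phase, in electronic energy, above the separated molecules. Next in line is a barrier of 23.0 kcal/mol at B3LYP-D3(BJ)/def2-TZVP//B3LYP-D3(BJ)/def2-SVP in the gas phase, in electronic energy, above the separated molecules. After it comes a barrier of 19.8 kcal/mol at PBE0-D3(BJ)/def2-TZVP//B3LYP-D3(BJ)/def2-SVP in the gas phase, in electronic energy, above the separated molecules. Then stands a barrier of 21.8 kcal/mol at M06-2X/6-311+G(d,p)//B3LYP-D3(BJ)/def2-SVP in the gas phase, in electronic energy, above the separated molecules. The last of the series is a barrier of 24.2 kcal/mol at ωB97X-D/6-311+G(d,p)//B3LYP-D3(BJ)/def2-SVP in the gas phase, in electronic energy, above the separated molecules.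

Now the two ends of the step, from the aldehyde and the diene to the ring. The optimised structures give a reaction energy of -29.5 kcal/mol at B3LYP-D3(BJ)/def2-SVP in the gas phase, in electronic energy, between the separate, relaxed molecules of the two sides. Single points on those structures then yield a reaction energy of -23.0 kcal/mol at B3LYP-D3(BJ)/def2-TZVP//B3LYP-D3(BJ)/def2-SVP in the gas phase, in electronic energy, between the separate, relaxed molecules of the two sides. Next in line is a reaction energy of -33.2 kcal/mol at PBE0-D3(BJ)/def2-TZVP//B3LYP-D3(BJ)/def2-SVP in the gas phase, in electronic energy, between the separate, relaxed molecules of the two sides. After it comes a reaction energy of -33.4 kcal/mol at M06-2X/6-311+G(d,p)//B3LYP-D3(BJ)/def2-SVP in the gas phase, in electronic energy, between the separate, relaxed molecules of the two sides. Closing the series is a reaction energy of -31.6 kcal/mol at ωB97X-D/6-311+G(d,p)//B3LYP-D3(BJ)/def2-SVP in the gas phase, in electronic energy, between the separate, relaxed molecules of the two sides.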